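Exam question: follow the reaction `CC(C)(C)[C:9](=[O:5])[N-:4][N+:1]#[C:7]C1CCC1>>CC(C)(C)[c:9]1[o:5][c:7](C2CCC2)[n:1][n:4]1` from its reactant end to its product end, and say where its transition state lies, how high its barrier is and how the bonds stand along the way.

As drawn, from left to right, this step is a ring closure of an N-acyl nitrile imine to a 1,3,4-oxadiazole.

In the reactant `CC(C)(C)[C:9](=[O:5])[N-:4][N+:1]#[C:7]C1CCC1`, C9 carries the tert-butyl group and a double bond to O5, and it is joined to N4 by a single bond. N4 bears the formal negative charge and is bonded to N1, which bears the formal positive charge. N1 is joined to C7 by a triple bond, and C7 carries the cyclobutyl group. O5 and C7 stand at the two ends of the chain O5, C9, N4, N1, C7, and no bond links those ends as drawn.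

The product `CC(C)(C)[c:9]1[n:4][n:1][c:7](C2CCC2)[o:5]1` has a five-membered ring, which holds two nitrogen atoms, one oxygen atom and two carbon atoms. In that ring O5 stands between C7 and C9, and N1 and N4 are bonded to each other. The tert-butyl group stays on C9 and the cyclobutyl group stays on C7. One bond forms as drawn: C7-O5 closes the ring. C9-O5 is drawn double in the reactant, N4-C9 single and C7-N1 triple; in the product each of them is a bond of the ring. The formal charges on N4 and N1 are absent from the product as drawn.

The setting, unless another is named: electronic energy, B3LYP-D3(BJ)/def2-SVP, the gas phase, with a barrier measured from the minimum at the reactant end of the path. The charges are IAO charges and the bond orders are of Wiberg's kind, in the IAO basis.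

The atoms to look at along the path are C7 and O5, the two ends of the new bond. The point at 25% of the stretch of the path in which the bonds change has an electronic energy at B3LYP-D3(BJ)/def2-SVP in the gas phase of 6.4 kcal/mol above the minimum at the reactant end of the path, with 2.35 Å for C7-O5 (bond order 0.19).

Where does the transition state lie? The transition state comes at 28% of the stretch of the path in which the bonds change.

How high is the barrier? The path's own barrier comes out as a 6.3 kcal/mol barrier in electronic energy above the minimum at the reactant end of the path at B3LYP-D3(BJ)/def2-SVP in the gas phase. Next to it stands a 4.6 kcal/mol barrier in electronic energy above the minimum at the reactant end of the path at ωB97M-V/def2-TZVP//B3LYP-D3(BJ)/def2-SVP in the gas phase.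

How far has C7-O5 come at the transition state? At the transition state the forming bond stands at 15% of its change in bond order; under 40% counts as early and over 60% as late, so it is early; the per cent of the stretch measures something else, the place on the way. The path runs in one stage.

Then C7-O5 is the bond to look at again. The point at 50% of the stretch of the path in which the bonds change has an electronic energy at B3LYP-D3(BJ)/def2-SVP in the gas phase of 4.7 kcal/mol above the minimum at the reactant end of the path, with 2.08 Å for C7-O5 (bond order 0.39).

The path goes on beyond the point at 50% of that stretch: the energy there is still 36.8 kcal/mol above the minimum at the product end of the path. The calculation gives a reaction energy that comes to -32.1 kcal/mol in electronic energy between the minima at the two ends of the path at B3LYP-D3(BJ)/def2-SVP in the gas phase. On the same geometries the more reliable ωB97M-V/def2-TZVP gives this step a reaction energy of -41.2 kcal/mol.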